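The bonds to be made and broken, with their atom labels, can be read from the drawn reaction: `c1coc([C:7](/[CH:9]=[CH:8]\[CH:3]=[CH2:1])=[O:4])n1>>c1coc([C:7]2=[CH:9][CH:8]=[CH:3][CH2:1][O:4]2)n1`. As drawn, from left to right, this step is a 6 pi electrocyclic ring closure. One bond forms, C1-O4, joining the carbonyl oxygen to the terminal carbon of the chain. No bond breaks as drawn; the other five changes are changes of bond order.

The reactant is an open-chain ketone. C7 is the carbonyl carbon: it carries O4 by a double bond, the chain at C9, and an oxazole ring through the ring carbon that lies between that ring's nitrogen and oxygen. The chain runs C9, C8, C3, C1, with a double bond between C9 and C8, a double bond between C3 and C1, and a single bond between C8 and C3. C1 is a methylene end with two hydrogens; C9, C8 and C3 each carry one hydrogen. On the double bond between C9 and C8, C7 and C3 are drawn on one side. Read from the oxygen, the six reacting atoms form an open line, O4, C7, C9, C8, C3, C1, with double and single bonds in turn.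

C7-O4 drops to a single bond. C8-C9 drops to a single bond, and C1-C3 drops to a single bond. C9-C7 rises to a double bond, and C3-C8 rises to a double bond. The product is a six-membered ring holding one oxygen. O4 now bears two carbons, C1 is a ring methylene, and C7 still bears the oxazole ring, drawn unchanged on both sides.

Counted from the reactant at its lowest located minimum: electronic energies, gas phase, geometries from B3LYP-D3(BJ)/def2-SVP throughout. The barrier of this step: 23.2 kcal/mol at B3LYP/def2-SVP; 21.8 kcal/mol at B3LYP-D3(BJ)/def2-SVP; the move, -1.4 kcal/mol. In its class, 171 steps computed alike, the same change comes to -1.5 kcal/mol in the median and to between -3.3 kcal/mol and -1.0 kcal/mol in eight of ten: this step lies inside that span. Add the class's median to a barrier at B3LYP/def2-SVP: in eight of ten or more of these steps the sum lay within 1.8 kcal/mol of the barrier at B3LYP-D3(BJ)/def2-SVP; on a next step of the class allow for as much. For this step the sum is 21.7 kcal/mol and the barrier at B3LYP-D3(BJ)/def2-SVP 21.8 kcal/mol: 0.1 kcal/mol apart, within the allowance; without the median added the miss is 1.4 kcal/mol; this step is one of the 171 steps counted.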